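Look at the drawing with me before anything else: `C[O:3][CH:6]=[C:2]=[CH:5]N>>C[O:3][C@@H:5](N)[C:2]#[CH:6]`. What sits on the reacting atoms? On the left you have a chain of three carbons joined by two double bonds, with C2 in the middle and C6 and C5 at the ends. C6 carries the methoxy group, bound through O3. C5 carries the amino group. Each end carbon also bears one hydrogen. Now look at the right side. O3 sits on C5, so C5 bears both the amino group and the methoxy group, and C6 is now the end of a triple bond to C2.

Which bonds change? The new bond C5-O3 forms and C6-O3 breaks. C5-C2 drops to a single bond, and C6-C2 becomes the triple bond of the drawing. So the methoxy group moves from one end of the chain to the other. O3, C6, C2 and C5 are the reacting atoms, and at the transition state they form a ring of four atoms.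

What might you guess from this alone? Let us hear from a forecaster who saw no number of the calculation. The forecaster reasoned that such a shift of oxygen across three carbons would have no low-lying cyclic orbital pathway. It expected the carbon chain to bend strongly as oxygen swung over C2. The forecaster argued that this distortion would be costly. It reasoned that the barrier would come from this poor orbital situation set against help from the amino group. The forecaster thought that the amino group would take up positive charge at C5 as C6-O3 stretched. It argued that the ether oxygen on C6 would be the poorer donor toward a developing cation. It concluded that C6-O3 would loosen ahead of the closing of C5-O3. It thought that full charge separation would be too expensive, so oxygen would stay near and the event should remain a single passage. It expected the geometric distortion to keep the transition state near the middle of the path.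

Now we follow the path itself, from the reactant end onward. Unless something else is named, an energy here is an electronic energy at B3LYP-D3(BJ)/def2-SVP in the gas phase, and a barrier is counted from the minimum at the reactant end of the path. Bond orders are Wiberg bond orders in the IAO basis. How many stages does the path pass through? The blind forecast that the path would run in one stage holds: the path has a single stage.

Fix your eye on O3 and its two carbon neighbours at the ends of the chain. 50% into the stretch of the path in which the bonds change, the electronic energy at B3LYP-D3(BJ)/def2-SVP in the gas phase stands at 64.8 kcal/mol above the minimum at the reactant end of the path; C5-O3 is 1.94 Å long (bond order 0.38), C6-O3 is 1.86 Å long (0.52). Hold those two lengths in mind. Where does the transition state lie? The transition state comes at 59% of the stretch of the path in which the bonds change. The blind forecast that the transition state would be central holds: judged by how far the bond changes have come, the transition state is central.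

How high is that summit? The calculation gives a 66.4 kcal/mol barrier in electronic energy above the minimum at the reactant end of the path at B3LYP-D3(BJ)/def2-SVP in the gas phase. Beside it goes a 64.7 kcal/mol barrier in electronic energy above the minimum at the reactant end of the path at ωB97M-V/def2-TZVP//B3LYP-D3(BJ)/def2-SVP in the gas phase. For the height, the blind forecast of 45.0 kcal/mol for the barrier in electronic energy above the minimum at the reactant end of the path at B3LYP-D3(BJ)/def2-SVP in the gas phase was 21.4 kcal/mol too low.

Now the sequence of the two carbon-oxygen bonds. You can ask each bond where it reaches its midpoint. For the new bond, C5-O3 is half changed at 58% of the stretch of the path in which the bonds change. For the old one, C6-O3 is half changed at 49% of that stretch. The blind forecast that C6-O3 would change before C5-O3 along the path has the numbers leaning in its favour: they put C6-O3 ahead, though not by enough on every measure for a firm call.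

Go on past the summit now and watch the same pair of bonds once more. 98% into the stretch of the path in which the bonds change, the electronic energy at B3LYP-D3(BJ)/def2-SVP in the gas phase stands at 44.6 kcal/mol above the minimum at the reactant end of the path; C5-O3 is 1.53 Å long (bond order 0.82), C6-O3 is 2.46 Å long (0.04). At 98% of that stretch the path is not yet at its end: the energy there lies 33.9 kcal/mol above the minimum at the product end of the path. Between the two ends stands a reaction energy in electronic energy between the minima at the two ends of the path at B3LYP-D3(BJ)/def2-SVP in the gas phase that comes to 10.7 kcal/mol.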